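On the left of `COC(=O)c1ccc([C:2]2=[CH:3][O:9][C:5]2(C)C)cc1>>COC(=O)c1ccc([C:2]([CH:3]=[O:9])=[C:5](C)C)cc1`, C5 carries two methyl groups, C2 carries a benzene ring with a methyl ester group at its para position, C3 carries a single hydrogen, and O9 joins C3 to C5. C2 is double-bonded to C3 and singly bonded to C5. The reactant holds a four-membered ring with one oxygen atom. Across the arrow, O9-C5 breaks. C3-C2 drops to a single bond, C2-C5 rises to a double bond and O9-C3 rises to a double bond. The step drawn here, read from left to right, is a four-electron ring opening of a 2H-oxete.

How high is the barrier of this step, and what becomes of that number when the kind of energy or the method is changed? The level is ωB97M-V/def2-TZVP//B3LYP-D3(BJ)/def2-SVP in the gas phase and the energies are given in electronic energy, unless something else is named; a barrier is counted from the reactant at its lowest located minimum. For this saddle point, the calculation gives a 27.8 kcal/mol barrier in electronic energy above the reactant at its lowest located minimum at ωB97M-V/def2-TZVP//B3LYP-D3(BJ)/def2-SVP in the gas phase.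

Zero-point energy is the vibrational energy that a molecule retains even in its lowest vibrational state. With that term included, the saddle point stands at a 26.0 kcal/mol barrier in electronic energy with zero-point energy above the reactant at its lowest located minimum at ωB97M-V/def2-TZVP//B3LYP-D3(BJ)/def2-SVP in the gas phase. The enthalpy scale shows a 26.0 kcal/mol barrier in enthalpy above the reactant at its lowest located minimum at ωB97M-V/def2-TZVP//B3LYP-D3(BJ)/def2-SVP in the gas phase. Free energy comes next, with a 26.0 kcal/mol barrier in free energy (harmonic, 1 atm) above the reactant at its lowest located minimum at ωB97M-V/def2-TZVP//B3LYP-D3(BJ)/def2-SVP in the gas phase. The treatment of the low modes brings a 25.9 kcal/mol barrier in free energy (low modes after Grimme, 1 atm) above the reactant at its lowest located minimum at ωB97M-V/def2-TZVP//B3LYP-D3(BJ)/def2-SVP in the gas phase. For the standard state, the calculation reports a 26.0 kcal/mol barrier in free energy (harmonic, 1 M) above the reactant at its lowest located minimum at ωB97M-V/def2-TZVP//B3LYP-D3(BJ)/def2-SVP in the gas phase and a 25.9 kcal/mol barrier in free energy (low modes after Grimme, 1 M) above the reactant at its lowest located minimum at ωB97M-V/def2-TZVP//B3LYP-D3(BJ)/def2-SVP in the gas phase. Going from electronic energy to free energy (low modes after Grimme, 1 M) at B3LYP-D3(BJ)/def2-SVP in the gas phase lowers the barrier, counted from the reactant at its lowest located minimum, by 1.9 kcal/mol.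

What value does each functional and basis set assign to this one saddle point? With the saddle point and the minima on both sides kept as optimised at B3LYP-D3(BJ)/def2-SVP, the barrier in electronic energy above the reactant at its lowest located minimum in the gas phase comes to 24.0 kcal/mol at B3LYP-D3(BJ)/def2-SVP, 23.5 kcal/mol at B3LYP-D3(BJ)/6-31G(d), 30.0 kcal/mol at M06-2X/6-311+G(d,p), 29.2 kcal/mol at ωB97X-D/def2-SVP and 27.8 kcal/mol at ωB97M-V/def2-TZVP. The basis set alone changes in a first comparison: set against B3LYP-D3(BJ)/def2-SVP, B3LYP-D3(BJ)/6-31G(d)//B3LYP-D3(BJ)/def2-SVP moves the barrier, counted from the reactant at its lowest located minimum, by 0.5 kcal/mol, which counts as about the same, both in electronic energy in the gas phase. The functional alone changes in a second: set against B3LYP-D3(BJ)/def2-SVP, ωB97X-D/def2-SVP//B3LYP-D3(BJ)/def2-SVP raises the barrier, counted from the reactant at its lowest located minimum, by 5.2 kcal/mol, both in electronic energy in the gas phase. Functional and basis set both change in a third: set against B3LYP-D3(BJ)/def2-SVP, M06-2X/6-311+G(d,p)//B3LYP-D3(BJ)/def2-SVP raises the barrier, counted from the reactant at its lowest located minimum, by 6.0 kcal/mol, both in electronic energy in the gas phase.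

The step leads to `COC(=O)c1ccc(C(C=O)=C(C)C)cc1`. The step has a -16.0 kcal/mol reaction energy in electronic energy between the minima at the two ends of the path at ωB97M-V/def2-TZVP//B3LYP-D3(BJ)/def2-SVP in the gas phase. The path shows a -18.2 kcal/mol reaction energy in electronic energy between the minima at the two ends of the path at B3LYP-D3(BJ)/def2-SVP in the gas phase.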